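Two bonds have to be made in `Br/[CH:8]=[CH:4]/[CH:1]=[CH2:6].O=C[C:3](F)=[CH2:9]>>O=C[C@:3]1(F)[C@H:8](Br)[CH:4]=[CH:1][CH2:6][CH2:9]1`: C6-C9 and C8-C3. C6-C9 joins the methylene end of the diene `[CH2:6]=[CH:1]/[CH:4]=[CH:8]/Br` to the methylene end of `[CH2:9]=[C:3](F)C=O`. C8-C3 joins the carbon that carries the bromine to the carbon that carries the fluorine and the formyl group. The bromine stays on C8, and the fluorine and the formyl group stay on C3. The drawn double bonds change as well: C6-C1 drops to a single bond, C4-C8 drops to a single bond and C9-C3 drops to a single bond, while C1-C4 rises to a double bond. The product `O=C[C@@:3]1(F)[CH2:9][CH2:6][CH:1]=[CH:4][C@H:8]1Br` carries a ring of six carbon atoms, and C1-C4 is the one double bond of that ring.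

As drawn, from left to right, this step is a Diels-Alder reaction.

Which structures are all the energies to be counted on? The saddle point and the minima on both sides were optimised at B3LYP-D3(BJ)/def2-SVP, in gas phase. At that saddle point the reacting atoms form a ring of six atoms; it is endo, with the formyl group as the reference group, and s-cis. Every other level here is a single point on those same structures.

That leaves three questions about this one saddle point. What does going to another level do to the barrier? How high is the barrier at each level? And what reaction energy does each level give? Unless something else is named, barriers are counted from the separated molecules and given in electronic energy, in the gas phase, at B3LYP-D3(BJ)/def2-SVP.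

Three other levels stand open, taken one after another, the last two on one basis set. Start with the shift at the first of them. With B3LYP-D3(BJ)/def2-SVP as the reference, M06-2X/6-31G(d)//B3LYP-D3(BJ)/def2-SVP gives a barrier, counted from the separated molecules, that is 3.6 kcal/mol higher, in electronic energy in the gas phase. Now the second of the three. With B3LYP-D3(BJ)/def2-SVP as the reference, PBE0-D3(BJ)/def2-TZVP//B3LYP-D3(BJ)/def2-SVP gives a barrier, counted from the separated molecules, that is 1.3 kcal/mol higher, in electronic energy in the gas phase. The third level remains. With B3LYP-D3(BJ)/def2-SVP as the reference, ωB97M-V/def2-TZVP//B3LYP-D3(BJ)/def2-SVP gives a barrier, counted from the separated molecules, that is 8.4 kcal/mol higher, in electronic energy in the gas phase.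

With the shifts settled, how high does the barrier itself stand, in the same order of levels? Counted level by level, the barrier in electronic energy above the separated molecules in the gas phase, always with the saddle point and the minima on both sides as optimised at B3LYP-D3(BJ)/def2-SVP, comes to 9.1 kcal/mol at B3LYP-D3(BJ)/def2-SVP, 12.7 kcal/mol at M06-2X/6-31G(d), 10.4 kcal/mol at PBE0-D3(BJ)/def2-TZVP and 17.5 kcal/mol at ωB97M-V/def2-TZVP.

What lies between the separate molecules and the product at each level? The geometry's own level has a -46.7 kcal/mol reaction energy at B3LYP-D3(BJ)/def2-SVP in the gas phase, in electronic energy, between the separate, relaxed molecules of the two sides. The same minima then carry a -51.8 kcal/mol reaction energy at M06-2X/6-31G(d)//B3LYP-D3(BJ)/def2-SVP in the gas phase, in electronic energy, between the separate, relaxed molecules of the two sides. Next in the order stands a -49.6 kcal/mol reaction energy at PBE0-D3(BJ)/def2-TZVP//B3LYP-D3(BJ)/def2-SVP in the gas phase, in electronic energy, between the separate, relaxed molecules of the two sides. The series closes with a -48.2 kcal/mol reaction energy at ωB97M-V/def2-TZVP//B3LYP-D3(BJ)/def2-SVP in the gas phase, in electronic energy, between the separate, relaxed molecules of the two sides.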